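Two bonds have to be made in `Br[C:5]([CH:1]=[CH2:4])=[CH2:9].COC[CH:2]=[O:6]>>COC[C@@H:2]1[CH2:4][CH:1]=[C:5](Br)[CH2:9][O:6]1`: C4-C2 and C9-O6. The step drawn here, read from left to right, is a hetero-Diels-Alder reaction of a diene with a heterodienophile.

The diene is `Br[C:5]([CH:1]=[CH2:4])=[CH2:9]`, a chain of four carbons running C4, C1, C5, C9, with the double bonds C4-C1 and C5-C9 joined by the single bond C1-C5. Its two ends, C4 and C9, are unsubstituted methylene carbons. Of the two inner carbons, C5 bears the bromine and C1 bears a hydrogen. The heterodienophile is `COC[CH:2]=[O:6]`, methoxyacetaldehyde. Its aldehyde group holds the carbon-oxygen double bond C2-O6, and C2 bears one hydrogen and a methoxymethyl group.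

The new bond C4-C2 joins carbon to carbon, linking one end of the diene to the aldehyde carbon. The new bond C9-O6 joins the other end of the diene to the aldehyde oxygen. Four further bonds change as drawn, and none of them breaks. C4-C1 drops to a single bond, C5-C9 drops to a single bond, and C2-O6 drops to a single bond, while C1-C5 rises to a double bond.

The product is `COC[C@@H:2]1[CH2:4][CH:1]=[C:5](Br)[CH2:9][O:6]1`. What is new in it is a six-membered ring containing one oxygen, closed by C4-C2 and C9-O6, with C1-C5 as its one double bond and the bromine still on C5. C2 is now a stereocentre, carrying the methoxymethyl group, a hydrogen and the ring oxygen O6.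

Both barriers are electronic energies in the gas phase, counted from the separated molecules, on geometries from B3LYP-D3(BJ)/def2-SVP. The path computed for this step runs through the exo saddle point, though the endo one is lower in energy. -6.3 kcal/mol: by so much this step's barrier moves from B3LYP/def2-SVP, 26.5 kcal/mol, to B3LYP-D3(BJ)/def2-SVP, 20.2 kcal/mol. That move has a median of -7.2 kcal/mol in its class (638 steps computed alike) and runs from -8.9 kcal/mol to -6.0 kcal/mol in eight of ten: this step lies inside that span. What to allow for on a next step of this class computed alike: 1.7 kcal/mol around the barrier at B3LYP/def2-SVP with the class's median added, as in eight of ten or more of these steps. On this step itself 26.5 kcal/mol with the median added gives 19.3 kcal/mol, 0.9 kcal/mol from the 20.2 kcal/mol at B3LYP-D3(BJ)/def2-SVP: within that allowance.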